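Start with what the drawing itself shows, and trust nothing else yet: `COC(=O)[C:9]1=[C:1](OC(C)=O)[N:7](C)[C:4](=[O:8])[C:10]1=[O:5]>>COC(=O)[C:9](/[C:1](OC(C)=O)=[N:7]/C)=[C:10]=[O:5].[C-:4]#[O+:8]`. The reactant holds a five-membered ring. Its members are C1, C9, C10, C4 and N7. N7 carries a methyl group and C1 carries an acetoxy group. C9 bears a methyl ester group, while C10 and C4 carry the carbonyl oxygens O5 and O8. C4 therefore sits between N7 and C10.

The step drawn here, read from left to right, is a loss of carbon monoxide from a pyrrole-2,3-dione to an imidoylketene.

Which atoms leave? The right side of the drawing answers that: C4 goes with O8 as carbon monoxide. Two bonds break, N7-C4 and C4-C10. In the open chain as drawn, N7-C1 rises to a double bond and C10-C9 rises to a double bond. C9-C1 drops to a single bond, and in the departing carbon monoxide C4-O8 rises to a triple bond.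

Which of the two breaking bonds should give way more easily? The forecaster reasoned that C4-C10 joins two carbonyl carbons and should stretch first. The forecaster argued that N7-C4 is an amide bond with the nitrogen lone pair donating into the carbonyl on C4. It concluded that N7-C4 would break clearly later, once C4-C10 was largely broken. One transition state with two distinguishable stages was expected: carbon-carbon cleavage with ketene formation at C10, then nitrogen-carbon cleavage with imine formation. The forecaster expected the transition state to lie near the middle of the path. The forecaster judged that expelling carbon monoxide from a ring with amide character would cost energy.

What does the calculation say to all this? Energies are given in electronic energy at B3LYP-D3(BJ)/def2-SVP in the gas phase, unless something else is named, and a barrier is counted from the minimum at the reactant end of the path. Bond orders are Wiberg bond orders in the IAO basis.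

How much of N7-C4 and C4-C10 remains on the climb? At 25% of the stretch of the path in which the bonds change the electronic energy at B3LYP-D3(BJ)/def2-SVP in the gas phase is 30.1 kcal/mol above the minimum at the reactant end of the path, with N7-C4 at 1.72 Å (bond order 0.69), C4-C10 at 1.89 Å (0.63).

Do the two breaking bonds give way one after the other? N7-C4 reaches half of its change at 34% of the stretch of the path in which the bonds change, and C4-C10 reaches half of its change at 41% of that stretch. The blind forecast that C4-C10 would change before N7-C4 along the path has these numbers leaning against it: they put N7-C4 ahead, though not by enough on every measure for a firm call.

And does the path fall into two parts? The forecast that the path would run in two stages does not hold: the path runs in one stage.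

Where on the stretch does the saddle point sit? The transition state comes at 54% of the stretch of the path in which the bonds change. The blind forecast that the transition state would be central does not hold: the two breaking bonds have made 72% of their change in bond order at the transition state, on average: by that measure (under 40% early, over 60% late) it is late; where it lies on the way, in per cent of the stretch, is another measure.

How high does that saddle point stand? The climb comes out as a barrier of 39.7 kcal/mol in electronic energy above the minimum at the reactant end of the path at ωB97M-V/def2-TZVP//B3LYP-D3(BJ)/def2-SVP in the gas phase. Next to it stands a barrier of 42.4 kcal/mol in electronic energy above the minimum at the reactant end of the path at B3LYP-D3(BJ)/def2-SVP in the gas phase. The blind forecast of 35.0 kcal/mol for the barrier in electronic energy above the minimum at the reactant end of the path at B3LYP-D3(BJ)/def2-SVP in the gas phase came out 7.4 kcal/mol too low.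

What is left of N7-C4 and C4-C10 at the far side of the stretch? At 97% of the stretch of the path in which the bonds change the electronic energy at B3LYP-D3(BJ)/def2-SVP in the gas phase is 37.0 kcal/mol above the minimum at the reactant end of the path, with N7-C4 at 2.53 Å (bond order 0.09), C4-C10 at 2.78 Å (0.03). The point at 97% of that stretch is not the path's end: its energy stands 6.4 kcal/mol above the minimum at the product end of the path. The step carries a reaction energy of 30.6 kcal/mol in electronic energy between the minima at the two ends of the path at B3LYP-D3(BJ)/def2-SVP in the gas phase. With the geometries unchanged, a better level, ωB97M-V/def2-TZVP, gives this step a reaction energy of +22.0 kcal/mol.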